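As drawn in `C[Se@@:2](=[O:7])[C:5]1([CH3:8])CCCCCC1>>C[Se:2][OH:7].C1CCC[C:5](=[CH2:8])CC1`, the selenium atom Se2 carries three groups: a methyl group, the doubly bonded oxygen O7, and the ring carbon C5. C5 bears a methyl group of its own, C8, and H8 is one of the three hydrogens on that carbon. The step drawn here, read from left to right, is a selenoxide syn elimination.

The reactant, `C[Se@@:2](=[O:7])[C:5]1([CH3:8])CCCCCC1`, is a selenoxide whose ring holds seven carbon atoms. Se2 is drawn with a defined configuration in this molecule and with none on the product side. The reacting atoms form an open chain, O7 to Se2 to C5 to C8 to H8, so the new bond joins the two ends of that chain.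

Two molecules stand on the product side. In `C[Se:2][OH:7]`, the selenium fragment, Se2 is singly bonded to O7, and O7 carries the former H8 as a hydroxyl group on selenium. The other molecule, `[CH2:8]=[C:5]1CCCCCC1`, is an alkene with C8 as a methylene end on C5, whose remaining neighbours are two ring carbons. H8-O7 is the new bond. H8-C8 breaks, and C5-Se2 breaks. C8-C5 rises to a double bond.

All energies are electronic energies in the gas phase; each reaction energy is taken between the separate, relaxed molecules of the two sides; the two levels differ in how the energy is computed, not in the structures: the geometries are those of B3LYP-D3(BJ)/def2-SVP. From B3LYP/def2-SVP to B3LYP-D3(BJ)/def2-SVP this step's reaction energy goes from -6.8 kcal/mol to 2.8 kcal/mol: the reaction energy shifts by +9.6 kcal/mol; the reaction energy's sign turns between the two levels. For this class (151 counted steps), the shift has its median at +9.7 kcal/mol; +6.7 kcal/mol to +11.8 kcal/mol holds eight of ten; among those counted, this step lies inside that span. Given a further step of the class, add 9.7 kcal/mol to its reaction energy at B3LYP/def2-SVP to estimate the one at B3LYP-D3(BJ)/def2-SVP; 3.0 kcal/mol is the margin (how far that span reaches from its median); the margin is on the shift between the two levels alone, not on how accurate either level is. For this step the rule yields -6.8 kcal/mol plus 9.7 kcal/mol, that is 2.9 kcal/mol; the calculation at B3LYP-D3(BJ)/def2-SVP has 2.8 kcal/mol, 0.1 kcal/mol away, inside the margin; taken over unchanged, the value at B3LYP/def2-SVP would lie 9.6 kcal/mol from the one at B3LYP-D3(BJ)/def2-SVP.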